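We begin at the board with the bonds that form and break, and we draw the step: `[CoH:5]<-1(<-[C-]#[O+])(<-[CH2:1]=[CH:2]1c1c(-c2cc3c(c(=O)n2CC=C)cccc3)ccc(OC)c1)(<-[C-:3]#[O+])<-[C-]#[O+]>>[Co:5](<-[C-]#[O+])(<-[C-]#[O+])([C@@H:2](c1cc(ccc1-c1n(CC=C)c(=O)c2c(c1)cccc2)OC)[CH3:1])<-[C-:3]#[O+]`

C1-H5 forms, and Co5-H5 and Co5-C1 pass into an agostic contact. Arrows in the drawing mark atoms through which ligands lend electrons to the metal, and neighbouring carbons with arrows are held side-on as one unit. On the metal we read the hydride H5 and the side-on alkene C1-C2, whose C2 carries an aryl ring with a methoxy group and, on the neighbouring ring carbon, an isoquinolone ring with an allyl group on its nitrogen; in the starting complex Co5 carries three carbon monoxide ligands. In kind, the step is an insertion of an alkene into a cobalt-hydrogen bond that gives the branched alkyl. All three points were computed with paired spins, as a singlet. A neural network potential named OrbMol v2 gave the energies and coordinates; OrbMol v2 imitates ωB97M-V/def2-TZVPD, and a small network taught at that level on like steps corrected both geometries and energies. One arrangement of the ligands was computed, and no other reactive group of the molecule was tested.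

The forecaster saw the structures, the type of step, the method and a remark on the start, and no number. The forecaster reasoned that the alkene, lying in the plane of the other carbonyls and crossing the metal-hydrogen axis, had to rotate first to swing C1 toward H5. It judged that this turn cost energy, because it gave up some back-donation from the metal and pushed the bulky aryl on C2 toward the neighbouring carbonyls, with the large unit on that ring adding further crowding as C2 became the metal-bound carbon. It reasoned that hydrogen migration itself was easy on this carbonyl-rich metal, since the spherical orbital of hydrogen bonds in several directions at once, and it expected a modest overall barrier with the rotation folded in. The forecaster expected an early to middling saddle point, with Co5-H5 stretched only slightly and C1-H5 still long. It judged the product an unsaturated alkyl, a ligand short, in which the new carbon-hydrogen and metal-carbon bonds only partly repaid the alkene bond and the metal-hydrogen bond, while the secondary benzylic metal-carbon bond was crowded. It expected some relief from an agostic contact with the new methyl group or from the ring leaning onto the metal, and it placed the reaction slightly uphill of thermoneutral.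

Now we turn to the calculation. The zero is the first minimum, with gas-phase electronic energy. A 7.8 kcal/mol barrier stands between the reactant form and the transition state. The path started from a single initial conformer. Counted from the start, the final form is 1.7 kcal/mol lower. The electronic energies include no zero-point energy, and a hydrogen moves in this step. The forecast of 11.0 kcal/mol for the barrier proved 3.2 kcal/mol too high, and on end minus start the forecaster offered 2.0 kcal/mol, which is 3.7 kcal/mol too high.

We go back to the board and follow the alkene. At the start the alkene lies across the line from Co5 to H5, and at the saddle point it is still partly turned. On Co5, C3 starts opposite H5, and at the end it stands beside H5. What happens to the bond from the metal to that carbonyl? At the saddle point Co5-C3 is 1.81 Å; it is 1.84 Å in the reactant form and 1.79 Å in the product form. How far has the hydrogen gone at the top of the climb? C1-H5 is 1.65 Å in the transition structure and 1.16 Å in the product form. In the reactant form Co5-H5 is 1.47 Å, at the saddle point 1.49 Å, in the product form 1.76 Å, and in the reactant form Co5-C1 is 2.07 Å, at the transition state 2.09 Å, in the product form 2.22 Å. At the saddle point the angle Co5-H5-C1 comes to 83°. On C1-H5 at the saddle the forecaster offered 1.73 Å, which is 0.08 Å too long, and on Co5-H5 in the transition structure the forecaster gave 1.54 Å, which is 0.05 Å too long. What do the alkene carbons do meanwhile? C2-C1 stands at 1.41 Å at the transition state, against 1.39 Å in the reactant form and 1.50 Å in the product form, and Co5-C2 goes from 2.07 Å at the transition state to 1.98 Å in the product form. At the end H5 and C1 are held by Co5 in an agostic contact that is not drawn. The remaining steps of the cycle were left out. Which carbon ends on cobalt was set by the drawing and not found by the calculation.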